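Start at the reactant end of the path and read the two molecules as drawn. One is the ketene `O=[C:7]=[CH:5]Cl`, the other the aldehyde `[O:2]=[CH:4]c1cccc(C(F)(F)F)c1`. In the ketene, C7 carries an oxygen and is double-bonded to C5, and C5 carries a chlorine and one hydrogen. In the aldehyde, C4 is the carbonyl carbon and O2 its oxygen; C4 hangs on a benzene ring that also bears a trifluoromethyl group.

As drawn, from left to right, this step is a [2+2] cycloaddition of a ketene with a carbonyl compound to a beta-lactone.

The product is `O=[C:7]1[O:2][C@H:4](c2cccc(C(F)(F)F)c2)[C@H:5]1Cl`, and as drawn it holds a ring of four atoms. Put the two ends next to each other and the list of jobs is easy to write down. C5-C4 is a new bond, joining the ketene's chlorine-bearing carbon to the aldehyde carbon. C7-O2 is a new bond as well, joining the ketene's central carbon to the aldehyde oxygen. C5-C7 drops to a single bond, and C4-O2 drops to a single bond. The oxygen on C7 stays a carbonyl oxygen, the chlorine stays on C5, and the benzene ring stays on C4.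

As somebody deciding whether to try this, I want three answers. How high is the climb from the complex of the two partners? Where on the path does the transition state lie? And do C5-C4 and C7-O2 change together or one after the other?

To answer in numbers I need the terms of the calculation. Energies are given in electronic energy at B3LYP-D3(BJ)/def2-SVP in the gas phase, unless something else is named, and a barrier is counted from the complex of the two partners. The bond orders are of Wiberg's kind, in the IAO basis and the charges are IAO charges.

The place to look is the top of the climb, at the two links that become part of the ring. The transition state lies at 27% of the stretch of the path in which the bonds change. Judged by how far the bond changes have come, the transition state is early. For the atoms themselves, I read C5 against C4 and C7 against O2, and 27% into the stretch of the path in which the bonds change, the electronic energy at B3LYP-D3(BJ)/def2-SVP in the gas phase stands at 17.1 kcal/mol above the complex of the two partners; C5-C4 is 2.58 Å long (bond order 0.20), C7-O2 is 1.64 Å long (0.56).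

What does that top cost? The calculation assigns this step a barrier in electronic energy above the complex of the two partners at B3LYP-D3(BJ)/def2-SVP in the gas phase that comes to 17.1 kcal/mol. Beside it stands a barrier in electronic energy above the complex of the two partners at ωB97M-V/def2-TZVP//B3LYP-D3(BJ)/def2-SVP in the gas phase that comes to 21.6 kcal/mol.

Now for the question of sequence. Does one of the two new bonds move first, or do they go as a pair? Along the path C7-O2 changes before C5-C4.

Past the top, the thing to watch is the carbon-carbon link between C5 and C4 on the way toward the product. 74% into the stretch of the path in which the bonds change, the electronic energy at B3LYP-D3(BJ)/def2-SVP in the gas phase stands at 7.1 kcal/mol above the complex of the two partners; C5-C4 is 1.97 Å long (bond order 0.71), C7-O2 is 1.40 Å long (0.92). The point at 74% of that stretch is not the path's end: its energy stands 32.9 kcal/mol above the minimum at the product end of the path. The step has a reaction energy of -25.8 kcal/mol in electronic energy between the minima at the two ends of the path at B3LYP-D3(BJ)/def2-SVP in the gas phase.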